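Start with the drawing and see which groups sit on the reacting atoms: `Cl[C:6](=[CH2:5])[CH:7]=[O:9].C[C:1](c1ccccc1)=[CH2:2]>>C[C@@:1]1(c2ccccc2)[CH2:5][C:6](Cl)=[CH:7][O:9][CH2:2]1`. In the left partner, C6 carries a chlorine atom and the methylene end C5. The aldehyde carbon C7 stands next to C6 and holds O9. In the other partner, C1 carries a methyl group and a phenyl group, and C2 is a methylene end. Two bonds form, C5-C1 and O9-C2. Read the product with care: C6-C7 rises to a double bond, C5-C6 drops to a single bond, C7-O9 drops to a single bond, and C1-C2 drops to a single bond. The product as drawn holds a ring of six atoms, one of them oxygen.

As drawn, from left to right, this step is a hetero-Diels-Alder reaction of a heterodiene with an alkene.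

What should you expect from these structures? The forecaster reasoned that the aldehyde oxygen and the chlorine would make the diene electron-poor. It reasoned that the phenyl and methyl groups on C1 would make C2 nucleophilic and leave C1 able to carry positive charge. It supposed that electron density should then flow from C2 toward the oxygen end, a premise that is probably mistaken, since the electrophilic end of this diene is C5, not the oxygen. The forecaster concluded that O9-C2 would form first and that C5-C1 would come second. It expected one stage through a single transition state. It judged that the polarized pair would react readily. It also expected the transition state to be early.

Now follow the path with me. Unless something else is named, an energy here is an electronic energy at B3LYP-D3(BJ)/def2-SVP in the gas phase and a barrier is counted from the complex of the two partners. Charges are IAO charges and bond orders are Wiberg bond orders in the IAO basis.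

Keep your eyes on C5-C1 and O9-C2: at 3% of the stretch of the path in which the bonds change, the electronic energy at B3LYP-D3(BJ)/def2-SVP in the gas phase is 14.4 kcal/mol above the complex of the two partners, with C5-C1 at 2.62 Å (bond order 0.06), O9-C2 at 2.43 Å (0.06).

Where does the transition state lie? The transition state comes at 51% of the stretch of the path in which the bonds change.

How do C5-C1 and O9-C2 stand at that point? At 51% of the stretch of the path in which the bonds change, the electronic energy at B3LYP-D3(BJ)/def2-SVP in the gas phase is 28.9 kcal/mol above the complex of the two partners, with C5-C1 at 2.11 Å (bond order 0.43), O9-C2 at 2.01 Å (0.39).

How high is the pass? You get a barrier of 32.8 kcal/mol at ωB97M-V/def2-TZVP//B3LYP-D3(BJ)/def2-SVP in the gas phase, in electronic energy, above the complex of the two partners. Beside it stands a barrier of 28.9 kcal/mol at B3LYP-D3(BJ)/def2-SVP in the gas phase, in electronic energy, above the complex of the two partners. The blind forecast of 15.0 kcal/mol for the barrier in electronic energy above the complex of the two partners at B3LYP-D3(BJ)/def2-SVP in the gas phase turned out 13.9 kcal/mol too low.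

Now the position of that saddle point: the blind forecast that the transition state would be early does not hold: at the transition state the two forming bonds stand, on average, at 43% of their change in bond order; under 40% counts as early and over 60% as late, so it is central; the per cent of the stretch measures something else, the place on the way.

Do the two forming bonds change together or one after the other? The blind forecast that O9-C2 would change before C5-C1 along the path stays open: the calculation does not settle it.

Look again at C5-C1 and O9-C2: at 96% of the stretch of the path in which the bonds change, the electronic energy at B3LYP-D3(BJ)/def2-SVP in the gas phase is 0.4 kcal/mol below the complex of the two partners, with C5-C1 at 1.65 Å (bond order 0.91), O9-C2 at 1.58 Å (0.87). The path goes on beyond the point at 96% of that stretch: the energy there is still 18.1 kcal/mol above the minimum at the product end of the path. The calculation gives a -18.5 kcal/mol reaction energy at B3LYP-D3(BJ)/def2-SVP in the gas phase, in electronic energy, between the minima at the two ends of the path.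

And what is the shape of the path as a whole? The blind forecast that the path would run in one stage holds: along the path the bonds change in one stage.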